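Let us start with what is drawn on the board. The methyl member is `Clc1ccc([C:5]#[N+:4][S-:2])cc1.C[C:3]#[CH:6]>>C[c:3]1[c:5](-c2ccc(Cl)cc2)[n:4][s:2][cH:6]1`, and the methylthio member is `Clc1ccc([C:5]#[N+:4][S-:2])cc1.CS[C:3]#[CH:6]>>CS[c:3]1[c:5](-c2ccc(Cl)cc2)[n:4][s:2][cH:6]1`. Both start from `[S-:2][N+:4]#[C:5]c1ccc(Cl)cc1`, whose chain runs S2, N4, C5, with the chlorophenyl ring on C5. The alkyne partner is `[CH:6]#[C:3]C` in the methyl member and `[CH:6]#[C:3]SC` in the methylthio member. In both alkynes C6 carries a hydrogen, and C3 carries the group we vary. C5-C3 forms and S2-C6 forms, and the ring of the product closes. The group we change therefore sits directly on C3, an atom that gains a bond, and C6 is its partner across the triple bond.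

What might that one change do? The forecaster reasoned that a methyl group on C3 would raise the occupied pi level of the alkyne slightly and leave the triple bond unpolarized. It expected the orbital gap to govern that member. The forecaster thought the sulfur lone pair of the methylthio group would conjugate with the triple bond, which would polarize the alkyne and leave C3 as its electron-poor end. It reasoned that the orbital gap would narrow in both directions. The forecaster mistook C5 for the nucleophilic end, which in a nitrile sulfide is the sulfur, and so argued that C5 would be matched with an electron-poor C3, and that the sulfur lone pair of the methylthio group would carry the positive character developing at C3. The forecaster expected the methylthio member to have the lower barrier, and it guessed a size for the gap between the two.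

Unless something else is named, an energy here is an electronic energy at ωB97M-V/def2-TZVP on geometries from B3LYP-D3(BJ)/def2-SVP in the gas phase, and a barrier is counted from the separated molecules. On the order of the two barriers, the blind forecast that the methylthio member would have the lower barrier holds: the barrier in electronic energy above the separated molecules at ωB97M-V/def2-TZVP//B3LYP-D3(BJ)/def2-SVP in the gas phase for the methylthio member, 9.0 kcal/mol, is lower than that for the methyl member, 13.3 kcal/mol. The size of the gap is the other matter: the blind forecast of 2.0 kcal/mol for the gap by which the methylthio member would lie below the other, both barriers taken in electronic energy above the separated molecules at ωB97M-V/def2-TZVP//B3LYP-D3(BJ)/def2-SVP in the gas phase, came out 2.3 kcal/mol too small. Going from the methyl member to the methylthio member, the barrier in electronic energy above the separated molecules at ωB97M-V/def2-TZVP//B3LYP-D3(BJ)/def2-SVP in the gas phase of the methylthio member lies 4.3 kcal/mol below that of the methyl member.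

Now we turn to the two transition states, one member beside the other. Bond orders are Wiberg bond orders in the IAO basis, at B3LYP-D3(BJ)/def2-SVP. We ask about C5-C3, at the atom that bears the group, and then about S2-C6, at its partner C6. The two members are about the same in the mean share of their change in bond order that the two forming bonds have made, the share of its change in bond order that C5-C3 has made and the share of its change in bond order that S2-C6 has made, all at the transition state. Within the methyl member, S2-C6 and C5-C3 are about equally far along at the transition state of the methyl member. How evenly do the two forming bonds change in each member? The synchronicity at the transition state of the methyl member, 0.95, is larger than that at the transition state of the methylthio member, 0.87. And where on the path do these saddle points stand? In the calculation, the transition state is early in both members.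

Then we follow each member down to its product, where the reaction energy in electronic energy between the separate, relaxed molecules of the two sides at ωB97M-V/def2-TZVP//B3LYP-D3(BJ)/def2-SVP in the gas phase for the methylthio member, -85.8 kcal/mol, is lower than that for the methyl member, -84.4 kcal/mol. Last on the board are the two barriers at the level of the geometries, where the barrier in electronic energy above the separated molecules at B3LYP-D3(BJ)/def2-SVP in the gas phase for the methyl member, 9.9 kcal/mol, is higher than that for the methylthio member, 5.7 kcal/mol.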